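How far does the barrier of this step shift between two kinds of calculation, and what should I allow for on the next step of its kind?

Start with the drawing, `C/[CH:1]=[CH:8]/[C:5](=[O:3])[O:4]N>>C[C@@H:1]([O:4]N)[CH:8]=[C:5]=[O:3]`: C1 carries a methyl group and a hydrogen, its neighbour C8 carries a hydrogen and C5, and C5 is the carbonyl carbon, with O3 doubly bonded and O4 singly bonded, while O4 carries an amino group. In this step, as in every member of its class, a carbon-oxygen bond forms, a carbon-oxygen bond breaks, a carbon-carbon single bond becomes a double bond and a carbon-carbon double bond becomes a single bond; the members are steps that start from one molecule, all from two public data sets and recomputed here. The class takes in which changing bonds share an atom and leaves out all else in a structure; in size the members go up to 10 non-hydrogen atoms.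

The reactant is one open-chain molecule, with a trans double bond between C1 and C8 next to the carbonyl group. O4 is the atom that changes partners: C1-O4 forms as the new bond and C5-O4 breaks, so the amino-bearing oxygen passes from the carbonyl carbon to C1. C8-C1 drops to a single bond, and C5-C8 rises to a double bond. At the saddle point C1, C8, C5 and O4 form a four-membered ring, and O3 lies outside it. The product is a ketene: C5 now has double bonds to both C8 and O3, and C1 has become a stereocentre bearing the methyl group, a hydrogen, C8 and O4.

Geometries from B3LYP-D3(BJ)/def2-SVP; on them electronic energies in the gas phase, barriers from the minimum at the reactant end of the path. The barrier of this step: 56.6 kcal/mol at B3LYP-D3(BJ)/def2-SVP; 58.5 kcal/mol at ωB97M-V/def2-TZVP; the move, +1.9 kcal/mol. That move has a median of +0.7 kcal/mol in its class (302 steps computed alike) and runs from -1.5 kcal/mol to +4.4 kcal/mol in eight of ten: this step lies inside that span. Here the allowance outweighs the class's median move, +0.7 kcal/mol; what carries over to a next step computed alike is the barrier at B3LYP-D3(BJ)/def2-SVP plus the class's median, with an allowance of 3.7 kcal/mol, as an estimate of the barrier at ωB97M-V/def2-TZVP: in the class itself that held for eight of ten or more of the steps. With nothing added this step's barriers at B3LYP-D3(BJ)/def2-SVP and at ωB97M-V/def2-TZVP lie 1.9 kcal/mol apart; the class's median added gives a sum of 57.3 kcal/mol, 1.2 kcal/mol away: within the allowance. This step is itself among the 302 steps counted.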